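Notes on this pair: `COCC[CH2:1][c:9]1[n:8][o:2][c:7](=O)[o:3]1>>COCC[CH2:1][N:8]=[C:9]=[O:3].O=[C:7]=[O:2]` and `CC(=O)C[CH2:1][c:9]1[n:8][o:2][c:7](=O)[o:3]1>>CC(=O)C[CH2:1][N:8]=[C:9]=[O:3].O=[C:7]=[O:2]`.

The pair shown is made of two reactions of a single class: each time, from left to right as drawn, a loss of carbon dioxide from a dioxazolone to an isocyanate (the Lossen type).

One group is swapped: the methoxymethyl member has a methoxymethyl group where the acetyl member has an acetyl group. On the left of each reaction stands one molecule, a five-membered dioxazolone ring carrying a saturated carbon chain. Going round the ring: C9, N8, O2, C7, O3, and back to C9. C7 has a carbonyl oxygen outside the ring, and the chain is attached to C9 through its methylene carbon C1. On the right stand two molecules. One is an isocyanate, with N8 bonded to C9, C9 bonded to O3, and the chain now on N8. The other is carbon dioxide, made of C7, O2 and the carbonyl oxygen. In both members C1-N8 forms, while C1-C9, N8-O2 and C7-O3 break. C9-O3 rises to a double bond, and O2-C7 does too. The swapped group stands on no atom whose bonds change, but on a neighbour of one. On both sides of both reactions, a single methylene carbon lies between it and C1.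

The reaction energies compared are electronic ones, for the gas phase; right-hand side less left-hand side, taken between the separate, relaxed molecules of the two sides: that is either member's reaction energy; lower means further towards the negative; at 1.0 kcal/mol or less apart, two reaction energies are too close to call; structures are not part of the comparison: reactants and products are those optimised at B3LYP-D3(BJ)/def2-SVP for both levels.

At B3LYP-D3(BJ)/def2-SVP the methoxymethyl member shows a reaction energy of -39.1 kcal/mol, the acetyl member one of -38.7 kcal/mol; the two differ by 0.4 kcal/mol: too close to call.

At B3LYP-D3(BJ)/def2-TZVP the reaction energy of the methoxymethyl member is -43.9 kcal/mol and that of the acetyl member -42.8 kcal/mol, so that the methoxymethyl member lies 1.1 kcal/mol lower.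

Run the acetyl member's reaction forwards and the methoxymethyl member's backwards, on paper: the energy of that exchange is the acetyl member's reaction energy less the methoxymethyl member's.

The step from B3LYP-D3(BJ)/def2-SVP to B3LYP-D3(BJ)/def2-TZVP changes the reaction energy of the methoxymethyl member by -4.8 kcal/mol and that of the acetyl member by -4.1 kcal/mol; the difference between the two changes by 0.7 kcal/mol, from +0.4 kcal/mol to +1.1 kcal/mol.

From 190 reactions of this class 269 pairs were formed and counted: by size, reaction energies shift by 3.8 kcal/mol in the median and differences change by 0.1 kcal/mol; eight in ten differences change by no more than 0.3 kcal/mol; of 104 pairs with a lower member at B3LYP-D3(BJ)/def2-SVP, that member is still the lower at B3LYP-D3(BJ)/def2-TZVP in 101, the other one in none, and the call is too close in 3; the pairs counted for the class include this pair.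

Looking ahead to the next pair of this class, take the difference at B3LYP-D3(BJ)/def2-TZVP to be its value at B3LYP-D3(BJ)/def2-SVP: within 0.3 kcal/mol of that value eight times out of ten; of the 104 ranked pairs the ranking survives in 101; one reaction energy alone shifts by 3.8 kcal/mol in the median, at least double the 0.1 kcal/mol of a difference; the accuracy of either level is not what these counts test.

For this pair the rule is off by 0.7 kcal/mol, a miss outside the 0.3 kcal/mol that covers eight pairs in ten; the call is too close at B3LYP-D3(BJ)/def2-SVP; at B3LYP-D3(BJ)/def2-TZVP the lower reaction energy belongs to the methoxymethyl member.

How often such an estimate holds was counted on some computed cases of the class; for further cases it may hold less often.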